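The bonds to be made and broken stand in the reaction `CCCC(C)(C)[C:1]#[CH:9].C[B:4](Cl)[Cl:5]>>CCCC(C)(C)/[C:1](=[CH:9]/[Cl:5])[B:4](C)Cl`: C1-B4 and C9-Cl5 form, and B4-Cl5 breaks. C1-C9 is a triple bond in the alkyne on the left and a double bond in the product on the right. As drawn, from left to right, this step is a haloboration of an alkyne, boron and the halogen adding to one side over four centres. Boron keeps its methyl group and its second chlorine, and C1 keeps the quaternary carbon that carries the propyl chain.

How high is the barrier of this step? Is it one number, or does the same saddle point carry several, according to the kind of energy and the starting point of the count? Here the level is ωB97M-V/def2-TZVP//B3LYP-D3(BJ)/def2-SVP in the gas phase, energies are told in electronic energy and a barrier is measured from the separated molecules, save where something else is named. For the bare electronic energy, the calculation finds a barrier that comes to 19.0 kcal/mol in electronic energy above the separated molecules at ωB97M-V/def2-TZVP//B3LYP-D3(BJ)/def2-SVP in the gas phase. The first correction is the zero-point energy, which leads to a barrier that comes to 20.1 kcal/mol in electronic energy with zero-point energy above the separated molecules at ωB97M-V/def2-TZVP//B3LYP-D3(BJ)/def2-SVP in the gas phase. Going from electronic energy to electronic energy with zero-point energy at B3LYP-D3(BJ)/def2-SVP in the gas phase raises the barrier, counted from the separated molecules, by 1.1 kcal/mol. Enthalpy is the next kind of energy, and it comes out as a barrier that comes to 19.5 kcal/mol in enthalpy above the separated molecules at ωB97M-V/def2-TZVP//B3LYP-D3(BJ)/def2-SVP in the gas phase. Going from electronic energy to enthalpy at B3LYP-D3(BJ)/def2-SVP in the gas phase moves the barrier, counted from the separated molecules, by 0.5 kcal/mol: the two values count as about the same.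

The free energy of activation is the difference in Gibbs energy between the saddle point and the chosen starting state, the quantity that enters the rate constant in transition-state theory. The harmonic treatment of all modes gives a barrier that comes to 34.1 kcal/mol in free energy (harmonic, 1 atm) above the separated molecules at ωB97M-V/def2-TZVP//B3LYP-D3(BJ)/def2-SVP in the gas phase. Going from electronic energy to free energy (harmonic, 1 atm) at B3LYP-D3(BJ)/def2-SVP in the gas phase raises the barrier, counted from the separated molecules, by 15.1 kcal/mol. How much hangs on the low modes? The Grimme treatment gives a barrier that comes to 34.6 kcal/mol in free energy (low modes after Grimme, 1 atm) above the separated molecules at ωB97M-V/def2-TZVP//B3LYP-D3(BJ)/def2-SVP in the gas phase. What does the standard state do? The harmonic treatment at the other standard state gives a barrier that comes to 32.2 kcal/mol in free energy (harmonic, 1 M) above the separated molecules at ωB97M-V/def2-TZVP//B3LYP-D3(BJ)/def2-SVP in the gas phase. The Grimme treatment at that standard state arrives at a barrier that comes to 32.7 kcal/mol in free energy (low modes after Grimme, 1 M) above the separated molecules at ωB97M-V/def2-TZVP//B3LYP-D3(BJ)/def2-SVP in the gas phase.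

From where is the barrier counted? So far the zero has been the separated molecules. The two partners also form a complex, and that minimum at the reactant end of the path is a second zero. From it the calculation reaches a barrier that comes to 23.6 kcal/mol in electronic energy above the complex of the two partners at ωB97M-V/def2-TZVP//B3LYP-D3(BJ)/def2-SVP in the gas phase. In free energy with the Grimme low modes, the same zero carries a barrier that comes to 26.1 kcal/mol in free energy (low modes after Grimme, 1 M) above the complex of the two partners at ωB97M-V/def2-TZVP//B3LYP-D3(BJ)/def2-SVP in the gas phase. How far apart do the two zeros lie? Counted from the complex of the two partners the barrier in electronic energy at B3LYP-D3(BJ)/def2-SVP in the gas phase is 6.6 kcal/mol higher than counted from the separated molecules. The depth of the complex is no sharp number here: in a double-zeta basis close partners borrow each other's basis functions, and that lowers both the complex and the transition state by a few kcal/mol against the separated molecules.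

Where does the step lead? The path has a reaction energy that comes to -8.0 kcal/mol in electronic energy between the minima at the two ends of the path at B3LYP-D3(BJ)/def2-SVP in the gas phase. The step shows a reaction energy that comes to -6.5 kcal/mol in electronic energy between the minima at the two ends of the path at ωB97M-V/def2-TZVP//B3LYP-D3(BJ)/def2-SVP in the gas phase.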